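What could the forecaster see, and what was hidden from it? It had the drawn structures, the list of bonds that change, and the method; it had no number from the calculation. The reactant is `CC[C@@H](C)NC=O`, with labels `O=CN[C@H:7]([CH3:3])[CH2:6][CH3:8]`. On paper it falls apart into three molecules: `[CH2:8]=[CH2:6]`, `[CH2:3]=[CH:7]N[CH+][O-]` and `[H][H]`. C3-H3 breaks, C8-H8 breaks, C6-C7 breaks, and H8-H3 forms. The six reacting atoms H3, C3, C7, C6, C8 and H8 can be traced as one closed loop.

What would one make of that loop without a computer? The forecaster reasoned that the six atoms would exchange their bonds in one cyclic movement that avoids radicals. It reasoned that such a path would still have to pay for stretching a strong carbon-carbon single bond and two bonds from carbon to hydrogen at once. It expected the new bond between the two hydrogens to give back only part of that cost at the top. The forecaster thought that the formamide nitrogen next to C7 could help that end of the loop a little. On the barrier it therefore expected a high value. The forecaster judged that the three products would lie above the saturated reactant, so it expected a transition state that looks like the products. From this it expected C6-C7 to be long and C8-H8 to be clearly stretched at the top of the path.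

What has to be known to test this? The geometry comes before anything else. At the start the calculation gives C6-C7 measuring 1.54 Å at the reactant end of the path and C8-H8 measuring 1.10 Å. For the saddle point it gives H8-H3 at 0.92 Å and C8-H8 at 1.56 Å and C6-C7 at 2.45 Å and C3-H3 at 1.53 Å at the transition state. Is that point a true saddle, and which atoms move in it? The calculation finds a single imaginary frequency of 1022i cm-1. Within that mode, C8-H8 makes up 39% of the stretching of the four forming and breaking bonds in the imaginary mode, and C3-H3 makes up 34% of the stretching of the four forming and breaking bonds in the imaginary mode. As for the carbon skeleton, C6-C7 makes up 3% of the stretching of the four forming and breaking bonds in the imaginary mode.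

Lengths alone do not tell how much bonding remains, and a second yardstick is needed. Here by bond order is meant the Wiberg bond order in the IAO basis, by charge the IAO charge. By this yardstick the calculation gives a C6-C7 bond order of 0.29 at the transition state and a C8-H8 bond order of 0.33. For the new bond it gives an H8-H3 bond order of 0.54. How do the two bonds from carbon to hydrogen stand to each other? C8-H8 and C3-H3 are about equally far along at the transition state, and along the path C8-H8 and C3-H3 change together. Over the whole loop, on average the four forming and breaking bonds stand at 64% of their change in bond order at the transition state. On the course of the path, the path has a single stage.

Now the energy can be asked for, and a convention is needed for it: the level is B3LYP-D3(BJ)/def2-SVP in the gas phase and the energies are given in electronic energy, unless something else is named; a barrier is counted from the minimum at the reactant end of the path. How high is the top? The calculation gives a 92.3 kcal/mol barrier in electronic energy above the minimum at the reactant end of the path at B3LYP-D3(BJ)/def2-SVP in the gas phase. Where does the path end? It gives a reaction energy of 60.3 kcal/mol in electronic energy between the minima at the two ends of the path at B3LYP-D3(BJ)/def2-SVP in the gas phase.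

What became of each guess? On the height of the top, the blind forecast of 80.0 kcal/mol for the barrier in electronic energy above the minimum at the reactant end of the path at B3LYP-D3(BJ)/def2-SVP in the gas phase came out 12.3 kcal/mol too low. On the place of the saddle point along the path, the blind forecast that the transition state would be late holds: this is a late transition state. On the stretched bond to hydrogen, the blind forecast of 1.50 Å for C8-H8 at the transition state came out 0.06 Å too short, which counts as a hit. On the breaking bond of the carbon skeleton, the forecast of 2.10 Å for C6-C7 came out 0.35 Å too short. With the geometries unchanged, a better level, ωB97M-V/def2-TZVP, gives this step a barrier of 101.3 kcal/mol.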